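`FC(F)[N+:4]([BH3-:5])=[CH2:9]>>FC(F)[N:4]([BH2:5])[CH3:9]`

`COc1ccc([N+:4]([BH3-:5])=[CH2:9])cc1>>COc1ccc([N:4]([BH2:5])[CH3:9])cc1`

As drawn, from left to right, either reaction is a hydride shift from boron to carbon in the Lewis adduct of a borane and an imine.

What stays the same in the difluoromethyl member and the 4-methoxyphenyl member is the reacting core. Each reactant has a nitrogen, N4, that carries a formal positive charge and is bonded to three partners: a boron, B5, with a formal negative charge and three hydrogens, H5 among them; a methylene carbon, C9, joined to N4 by a double bond; and the varied group. In both reactions one bond forms and one breaks: H5-C9 forms and B5-H5 breaks. The C9-N4 double bond drops to a single bond. The varied group is the one difference. In the difluoromethyl member it is a carbon bearing two fluorines and one hydrogen; in the 4-methoxyphenyl member it is a benzene ring with a methoxy group on the ring carbon opposite the point of attachment. Either group is attached directly to N4, an end of the C9-N4 bond, and its attachment atom stands two bonds from B5 and from C9. Each product is a neutral molecule with no formal charges: N4 carries single bonds to B5, now with two hydrogens, to C9, now a methyl carbon, and to the varied group.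

One set of geometries, from B3LYP-D3(BJ)/def2-SVP, serves both kinds of energy, and the harmonic frequencies come from there too; the numbers compared are barriers at B3LYP-D3(BJ)/def2-SVP in the gas phase; gaps of 1.0 kcal/mol or less are left uncalled; the zero of both barriers is the reactant at its lowest located minimum; to get the zero-point-corrected energy, the harmonic vibrations' zero-point energy is added to the electronic energy.

In electronic energy one finds a barrier of 24.3 kcal/mol for the difluoromethyl member and of 28.0 kcal/mol for the 4-methoxyphenyl member, a gap of 3.7 kcal/mol with the difluoromethyl member as the lower.

For the difluoromethyl member the barrier in the zero-point-corrected energy is 23.1 kcal/mol, for the 4-methoxyphenyl member it is 26.4 kcal/mol: the difluoromethyl member has the lower one, by 3.3 kcal/mol.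

The difluoromethyl member's barrier moves by -1.2 kcal/mol from electronic energy to the zero-point-corrected energy, the 4-methoxyphenyl member's by -1.6 kcal/mol; taken as the 4-methoxyphenyl member's barrier less the difluoromethyl member's, the gap is +3.7 kcal/mol in electronic energy and +3.3 kcal/mol in the zero-point-corrected energy, a move of 0.4 kcal/mol.

For the 115 pairs counted in this class, which 80 reactions make up, by size, the median move is 1.3 kcal/mol for a barrier and 0.3 kcal/mol for a gap, and eight gaps of ten move by 0.4 kcal/mol or less; 75 of the pairs have a gap that is called in electronic energy: in the zero-point-corrected energy the order is kept in 72 of these, turned round in none and too close to call in 3; the count holds this pair too.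

As for a further pair of this class, the estimate of the gap in the zero-point-corrected energy is the gap in electronic energy, to within 0.4 kcal/mol in eight cases of ten; a barrier by itself moves by 1.3 kcal/mol in the median, at least twice as far as a gap (0.3 kcal/mol); how true the harmonic treatment is lies outside these numbers.

For this pair the gap's move is 0.4 kcal/mol: within the 0.4 kcal/mol of eight in ten; the difluoromethyl member has the lower barrier in electronic energy and in the zero-point-corrected energy alike: the order holds.

How often such an estimate holds was counted on some computed cases of the class; for further cases it may hold less often.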